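`Fc1ccc([C:7]#[N+:6][CH2-:8])cc1.Fc1ccc([C:9]#[CH:1])cc1>>Fc1ccc([C:7]2=[N:6][CH2:8][CH:1]=[C:9]2c2ccc(F)cc2)cc1`

`Fc1ccc([C:7]#[N+:6][CH2-:8])cc1.COB(OC)[C:9]#[CH:1]>>COB(OC)[C:9]1=[CH:1][CH2:8][N:6]=[C:7]1c1ccc(F)cc1`

The two reactions shown share their class: either one, taken from left to right as drawn, is a 1,3-dipolar cycloaddition of a nitrile ylide to an alkyne.

One group is changed between the two structures: the substituent on C9, a 4-fluorophenyl group in the 4-fluorophenyl member and a dimethoxyboryl group in the dimethoxyboryl member. On the left-hand side of each reaction stand two molecules. One is the same in both members, the nitrile ylide: a 4-fluorophenyl ring on C7, then N6 with a formal positive charge, then the methylene end C8 with a formal negative charge. The other is a terminal alkyne, with C9 triply bonded to C1 and a hydrogen on C1. On the right-hand side of each reaction stands one uncharged molecule with a five-membered ring of C7, N6, C8, C1 and C9. The right-hand side has two bonds that the left-hand side has not: C7-C9 and C8-C1, each a new bond between the two molecules. The triple bond C9-C1 is a double bond on the right-hand side, and the carbon-nitrogen triple bond between C7 and N6 is a double bond there too. No bond is gone altogether. The changed group is bonded directly to C9 on both sides, so it sits on an atom whose bonds change: on the left-hand side at the inner end of the alkyne, on the right-hand side on a ring atom that carries C7-C9 and the double bond to C1.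

Structures are not part of the comparison: reactants and products are those optimised at B3LYP-D3(BJ)/def2-SVP for both levels; the four reaction energies are electronic energies, computed for the gas phase; a difference of 1.0 kcal/mol or less is too close to call; above that, the lower reaction energy is the more negative or less positive one; either member's reaction energy is a difference between the separate, relaxed molecules of the two sides: right-hand side less left-hand side.

At B3LYP-D3(BJ)/def2-SVP, -90.8 kcal/mol is computed as the reaction energy of the 4-fluorophenyl member, -88.0 kcal/mol as that of the dimethoxyboryl member: a difference of 2.8 kcal/mol, and the 4-fluorophenyl member lies lower.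

The 4-fluorophenyl member's reaction energy at ωB97M-V/def2-TZVP amounts to -94.8 kcal/mol, the dimethoxyboryl member's to -91.0 kcal/mol; the two differ by 3.8 kcal/mol, with the 4-fluorophenyl member the lower.

The dimethoxyboryl member's reaction energy less the 4-fluorophenyl member's equals the energy of an exchange on paper, in which the dimethoxyboryl member's reaction runs forwards and the 4-fluorophenyl member's backwards.

The shifts from B3LYP-D3(BJ)/def2-SVP to ωB97M-V/def2-TZVP are -4.0 kcal/mol (the 4-fluorophenyl member) and -3.0 kcal/mol (the dimethoxyboryl member); the difference was +2.8 kcal/mol and becomes +3.8 kcal/mol: a change of 1.0 kcal/mol.

In this class, where 175 pairs of 187 reactions are counted, the median sizes are 2.7 kcal/mol for the shift of a reaction energy and 0.3 kcal/mol for the change of a difference; in eight pairs out of ten the change stays at 0.8 kcal/mol or less; 99 pairs can be ranked at B3LYP-D3(BJ)/def2-SVP, and at ωB97M-V/def2-TZVP the ranking is unchanged in 86, reversed in none and lost, as too close, in 13; this pair was itself counted.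

Looking ahead to the next pair of this class, the difference at B3LYP-D3(BJ)/def2-SVP serves as the estimate at ωB97M-V/def2-TZVP, to within 0.8 kcal/mol eight times out of ten; of the 99 ranked pairs the ranking survives in 86; for a single reaction energy the median shift is 2.7 kcal/mol, two times the difference's 0.3 kcal/mol or more; what is measured is the change of level, not the error of either level.

This pair's own difference changes by 1.0 kcal/mol between the two settings, outside the rule's 0.8 kcal/mol; the ranking is the same both times: the 4-fluorophenyl member lies lower at B3LYP-D3(BJ)/def2-SVP and at ωB97M-V/def2-TZVP.

How often such an estimate holds was counted on some computed cases of the class; for further cases it may hold less often.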